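`C[C:9]#[N+:1][CH2-:5].CC[C:6]#[CH:4]>>CC[C:6]1=[CH:4][CH2:5][N:1]=[C:9]1C`

`C[C:9]#[N+:1][CH2-:5].C[Si](C)(C)[C:6]#[CH:4]>>C[Si](C)(C)[C:6]1=[CH:4][CH2:5][N:1]=[C:9]1C`

Read from left to right, both reactions drawn here are of one class: each is a 1,3-dipolar cycloaddition of a nitrile ylide to an alkyne.

One change separates the two drawings: the group on C6 is ethyl in the ethyl member and trimethylsilyl in the trimethylsilyl member. The attachment differs with it: a carbon of the ethyl group is bonded to C6, while the silicon of the trimethylsilyl group is bonded to C6. The other partner is the same molecule in both reactions, a nitrile ylide. Its C9 carries a methyl group and is triple-bonded to N1, which holds the formal plus charge. N1 is also bonded to C5, a methylene end with the formal minus charge. Each alkyne has C6 triple-bonded to C4, and C4 is the terminal carbon, with one hydrogen.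

In both reactions two bonds form, C9-C6 and C5-C4, and no bond breaks as drawn. C6-C4 is triple in the alkyne and double in the product. The varied group therefore sits directly on an atom that gains a bond.

Each product is a neutral five-membered ring of four carbons and one nitrogen. The ring nitrogen is double-bonded to the carbon bearing the methyl group, and that carbon's ring neighbour bears the varied group.

The numbers compared are electronic energies in the gas phase; the geometries come from B3LYP-D3(BJ)/def2-SVP for both levels; the two barriers have the same kind of zero: the separated molecules; gaps of 1.0 kcal/mol or less are left uncalled.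

The barriers at B3LYP-D3(BJ)/def2-SVP are 6.4 kcal/mol for the ethyl member and 2.7 kcal/mol for the trimethylsilyl member: the two lie 3.7 kcal/mol apart, and the trimethylsilyl member has the lower barrier.

The ethyl member's barrier stands at 7.9 kcal/mol and the trimethylsilyl member's at 4.4 kcal/mol at B3LYP-D3(BJ)/def2-TZVP: the trimethylsilyl member has the lower barrier, by 3.5 kcal/mol.

Between B3LYP-D3(BJ)/def2-SVP and B3LYP-D3(BJ)/def2-TZVP the two barriers move by +1.5 kcal/mol (the ethyl member) and +1.7 kcal/mol (the trimethylsilyl member): the gap (the trimethylsilyl member's barrier less the ethyl member's) goes from -3.7 kcal/mol to -3.5 kcal/mol and so moves by 0.2 kcal/mol.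

Taking the counted pairs of the class together, 242 pairs of 245 reactions, the sizes of the moves have these medians: 1.6 kcal/mol for a barrier, 0.2 kcal/mol for a gap; for eight of ten gaps the move is 0.6 kcal/mol or less; of the 167 pairs whose gap is called at B3LYP-D3(BJ)/def2-SVP, the order at B3LYP-D3(BJ)/def2-TZVP is the same in 149, the reverse in none and too close to call in 18; this pair is one of those counted.

Turning to a further pair of the class, carry the gap over from B3LYP-D3(BJ)/def2-SVP to B3LYP-D3(BJ)/def2-TZVP unchanged and allow 0.6 kcal/mol, which covers eight cases of ten; a single barrier is another matter: its median move, 1.6 kcal/mol, is at least twice the gap's, 0.2 kcal/mol; the 0.6 kcal/mol comes from the spread of the gaps' moves and says nothing of the error of either level.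

For this pair the gap's move is 0.2 kcal/mol: within the 0.6 kcal/mol that covers eight cases of ten; the order of the two holds, with the trimethylsilyl member the lower at B3LYP-D3(BJ)/def2-SVP as at B3LYP-D3(BJ)/def2-TZVP.

How often such an estimate holds was counted on some computed cases of the class; for further cases it may hold less often.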